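`N#C[C:8]1=[C:1](C2CCC2)[C@@H:7]2O[C@H:6]1[CH:3]=[CH:2]2`

C7-C2 and C6-C3 have to break in `N#C[C:8]1=[C:1](C2CCC2)[C@@H:7]2O[C@H:6]1[CH:3]=[CH:2]2>>N#C[c:8]1[c:1](C2CCC2)[cH:7]o[cH:6]1.[CH:2]#[CH:3]`, and no pair of atoms that stands unbonded on the left has to be joined on the right. The step drawn here, read from left to right, is a retro-Diels-Alder loss of an alkyne from a 7-oxanorbornadiene to a furan. Check it against the drawing, atom by atom. The reactant `N#C[C:8]1=[C:1](C2CCC2)[C@H:7]2[CH:2]=[CH:3][C@@H:6]1O2` is a bicycle: a six-membered carbon ring bridged by one oxygen atom, which splits it into two five-membered rings. The bridge spans C6 and C7. C7 is bonded to C1 and C2, and C6 to C8 and C3. C8 carries the cyano group, C1 the cyclobutyl group. C1-C8 and C3-C2 are drawn double. Cut C7-C2 and C6-C3, and C2 and C3 leave as `[CH:2]#[CH:3]`, while C1, C8, C6, C7 and the oxygen remain as the ring of `N#C[c:8]1[cH:6]o[cH:7][c:1]1C1CCC1`. C6 and C7 keep their bonds to the oxygen, and C8 and C1 keep the cyano and cyclobutyl groups, on the right as on the left. C2 and C3 carry one hydrogen each on both sides. Read across the arrow, C3-C2 rises to a triple bond, C7-C1 and C8-C6 each rise to a double bond, and C1-C8 drops to a single bond.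

A drawing gives connectivity and nothing else: it holds no distance and no energy. A sceptic wants the terms of anything beyond it. The setting, unless another is named: electronic energy, B3LYP-D3(BJ)/def2-SVP, the gas phase; a barrier is measured from the minimum at the reactant end of the path. The bond orders are of Wiberg's kind, in the IAO basis and the charges are IAO charges.

How long are C7-C2 and C6-C3 on the way up, and how much bond order do they keep? 24% of the way along the stretch of the path in which the bonds change the electronic energy at B3LYP-D3(BJ)/def2-SVP in the gas phase lies 23.8 kcal/mol above the minimum at the reactant end of the path; C7-C2 measures 1.93 Å (bond order 0.72), C6-C3 measures 1.80 Å (0.79).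

Where does the transition state lie? 53% of the stretch of the path in which the bonds change lies before the transition state. Judged by how far the bond changes have come, the transition state is late.

And how high does it stand? The calculation puts the climb to it at a barrier of 38.2 kcal/mol at B3LYP-D3(BJ)/def2-SVP in the gas phase, in electronic energy, above the minimum at the reactant end of the path. Beside it stands a barrier of 42.7 kcal/mol at ωB97M-V/def2-TZVP//B3LYP-D3(BJ)/def2-SVP in the gas phase, in electronic energy, above the minimum at the reactant end of the path. The path has a single stage.

What remains of C7-C2 and C6-C3 beyond that top? 74% of the way along the stretch of the path in which the bonds change the electronic energy at B3LYP-D3(BJ)/def2-SVP in the gas phase lies 32.6 kcal/mol above the minimum at the reactant end of the path; C7-C2 measures 2.41 Å (bond order 0.14), C6-C3 measures 2.32 Å (0.17). The path goes on beyond the point at 74% of that stretch: the energy there is still 21.3 kcal/mol above the minimum at the product end of the path. The computed step carries an 11.3 kcal/mol reaction energy at B3LYP-D3(BJ)/def2-SVP in the gas phase, in electronic energy, between the minima at the two ends of the path.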